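Begin with what the forecaster could see, and what it could not. It had the structures, the bonds that change, the level and the medium, and it had no energy, no length and no charge from any calculation. The drawing it worked from is this: `C[N-:9][N+:7]#[C:4]c1ccccc1.C[C:1]#[C:6]C(F)(F)F>>C[n:9]1[n:7][c:4](-c2ccccc2)[c:6](C(F)(F)F)[c:1]1C`. The step drawn here, read from left to right, is a 1,3-dipolar cycloaddition of a nitrile imine to an alkyne. Partner A is `C[N-:9][N+:7]#[C:4]c1ccccc1`, which bears C4, N7 and N9, and partner B is `C[C:1]#[C:6]C(F)(F)F`, which bears C1 and C6. C4 carries the phenyl group and N9 carries a methyl group. On the alkyne, C1 carries a methyl group and C6 carries the trifluoromethyl group. Two bonds form, C4-C6 and N9-C1. The product is a five-membered ring with two adjacent nitrogens.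

What could anyone say from that alone? The forecaster judged C4 to be the more nucleophilic end of the dipole. It expected the trifluoromethyl group to make C6 the electrophilic carbon of the alkyne, which is probably mistaken, as that group usually makes the far carbon, C1, the electrophilic one. On the forecaster's premises, C4-C6 should be the shorter of the two bonds at the transition state. N9-C1 should stay long. The forecaster reasoned that the gap between the interacting frontier orbitals should be small. Bending the linear alkyne was expected to add some cost to the barrier. The forecaster concluded that the energy released on forming the ring should keep the transition state early.

Each of these claims needs its own number, and the orbitals come to hand before anything else. Partner A has the HOMO of partner A at -5.8 eV at B3LYP-D3(BJ)/def2-SVP and the LUMO of partner A at -1.4 eV at B3LYP-D3(BJ)/def2-SVP. For partner B the calculation has the HOMO of partner B at -8.2 eV at B3LYP-D3(BJ)/def2-SVP and the LUMO of partner B at 0.1 eV at B3LYP-D3(BJ)/def2-SVP. The gap from the HOMO of partner B to the LUMO of partner A at B3LYP-D3(BJ)/def2-SVP, 6.8 eV, is larger than the gap from the HOMO of partner A to the LUMO of partner B at B3LYP-D3(BJ)/def2-SVP, 5.9 eV.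

Orbital levels alone leave the energies open, so those are what a sceptic asks for next. Energies are given in electronic energy at M06-2X/def2-TZVP//B3LYP-D3(BJ)/def2-SVP in the gas phase, unless something else is named, and a barrier is counted from the complex of the two partners. For the step as a whole, the calculation arrives at a reaction energy in electronic energy between the minima at the two ends of the path at M06-2X/def2-TZVP//B3LYP-D3(BJ)/def2-SVP in the gas phase that comes to -107.6 kcal/mol. And how much does the height of the barrier depend on the method? With the saddle point and the minima on both sides kept as optimised at B3LYP-D3(BJ)/def2-SVP, the barrier in electronic energy above the complex of the two partners in the gas phase comes to 8.2 kcal/mol at B3LYP-D3(BJ)/def2-SVP, 10.0 kcal/mol at B3LYP/6-31G(d), 7.7 kcal/mol at PBE0-D3(BJ)/def2-SVP, 7.9 kcal/mol at PBE0-D3(BJ)/def2-TZVP and 10.5 kcal/mol at M06-2X/def2-TZVP. The blind forecast of 12.0 kcal/mol for the barrier in electronic energy above the complex of the two partners at M06-2X/def2-TZVP//B3LYP-D3(BJ)/def2-SVP in the gas phase came out 1.5 kcal/mol too high, which counts as a hit.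

A barrier says nothing yet about the shape of the saddle point, and each new bond has to be examined by itself. The optimised structure has a C4-C6 distance of 2.41 Å at the transition state; the forecast of 2.20 Å for C4-C6 came out 0.21 Å too short. The other new bond stands at an N9-C1 distance of 2.38 Å; the forecast of 2.55 Å for N9-C1 came out 0.17 Å too long. For scale, the ring closes with a C4-C6 distance of 1.43 Å at the product end of the path and an N9-C1 distance of 1.36 Å.

Distances of two different kinds of bond are hard to compare by eye, so a common measure is needed. Bond orders are Wiberg bond orders in the IAO basis and charges are IAO charges, at B3LYP-D3(BJ)/def2-SVP. How much charge has crossed between the partners at the saddle point? Partner A has given up 0.11 e of charge at the transition state, and partner B has taken up 0.11 e of charge at the transition state. What of the bonds already present in the two partners? The calculation has a C4-N7 bond order of 2.06 at the transition state and a C6-C1 bond order of 2.54. And the course along the path? Along the path the bonds change in one stage, and along the path C4-C6 and N9-C1 change together.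

That leaves the question of how far the new bonds have come. The saddle point carries a C4-C6 bond order of 0.19 at the transition state and an N9-C1 bond order of 0.19. At the transition state, N9-C1 and C4-C6 are about equally far along. On average the two forming bonds stand at 15% of their change in bond order at the transition state. The blind forecast that the transition state would be early holds: the saddle point is early.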